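`[CH:4]#[N+:2][O-:8].CC(=O)O[C:9]1=[CH:3]CCC1`

I start with the ring in which the bonds change. At the saddle point the reacting atoms form a ring of five atoms: C4, N2, O8, C9, C3. Three of them come from `[CH:4]#[N+:2][O-:8]`. Two come from `CC(=O)O[C:9]1=[CH:3]CCC1`, where C9 carries the acetate oxygen and C3 carries a hydrogen.

Now the bonds, read off the drawn structures. C4-C3 forms. O8-C9 forms. Those are the two new bonds. C4-N2 is drawn triple in the reactant and double in the product. C3-C9 drops to a single bond. The product is `CC(=O)O[C@@:9]12CCC[C@@H:3]1[CH:4]=[N:2][O:8]2`, with the new ring joined to the carbocycle along C3-C9. Good. That is the whole step.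

Next I need a height for it, and a height belongs to a level. For what comes next, the level is B3LYP-D3(BJ)/def2-SVP in the gas phase and the energies are given in electronic energy, unless something else is named; a barrier is counted from the separated molecules. The saddle point and the minima on both sides were optimised there. Every other level is a single point on those structures.

What is open? How does the barrier of this step differ among these levels? What does the dispersion term do to it?

I take the dispersion term before anything else. In the calculation, at B3LYP-D3(BJ)/def2-SVP, in electronic energy, the D3(BJ) dispersion term lowers the barrier, counted from the separated molecules, by 7.2 kcal/mol.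

Then I keep the name and change the basis set. Here, in electronic energy in the gas phase, the change from B3LYP-D3(BJ)/def2-SVP to B3LYP-D3(BJ)/def2-TZVP//B3LYP-D3(BJ)/def2-SVP raises the barrier, counted from the separated molecules, by 2.8 kcal/mol.

On to the next name in the row. For this level, in electronic energy in the gas phase, the change from B3LYP-D3(BJ)/def2-SVP to M06-2X/6-311+G(d,p)//B3LYP-D3(BJ)/def2-SVP raises the barrier, counted from the separated molecules, by 4.4 kcal/mol.

Then the next one. Computed on the same structures, in electronic energy in the gas phase, the change from B3LYP-D3(BJ)/def2-SVP to PBE0-D3(BJ)/def2-TZVP//B3LYP-D3(BJ)/def2-SVP raises the barrier, counted from the separated molecules, by 2.9 kcal/mol.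

One level is left. For it, in electronic energy in the gas phase, the change from B3LYP-D3(BJ)/def2-SVP to ωB97X-D/def2-TZVP//B3LYP-D3(BJ)/def2-SVP raises the barrier, counted from the separated molecules, by 6.9 kcal/mol.

Those are the shifts. Now I want the barriers themselves, side by side. For this saddle point, keeping the structures of the saddle point and of the minima on both sides as B3LYP-D3(BJ)/def2-SVP gave them, the barrier in electronic energy above the separated molecules in the gas phase is 7.8 kcal/mol at B3LYP-D3(BJ)/def2-SVP, 15.0 kcal/mol at B3LYP/def2-SVP, 10.5 kcal/mol at B3LYP-D3(BJ)/def2-TZVP, 12.2 kcal/mol at M06-2X/6-311+G(d,p), 10.7 kcal/mol at PBE0-D3(BJ)/def2-TZVP and 14.7 kcal/mol at ωB97X-D/def2-TZVP.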